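Take the reaction as drawn: `C/[CH:7]=[S+:9]/[O-:4].CC(C)(C)[C:5]#[CH:8]>>CC(C)(C)[C:5]1=[CH:8][C@H:7](C)[S:9][O:4]1`. What sits on the reacting atoms? Start on the left. C7 carries a methyl group and one hydrogen, and it is doubly bonded to S9. S9 carries the formal positive charge and has O4 as its other neighbour, and O4 carries the formal negative charge. The sulfur therefore stands between a carbon and an oxygen, with no further group of its own. Now look at the second molecule. C5 and C8 are joined by a triple bond. C8 stands at the end of the chain and bears one hydrogen. C5 bears a tert-butyl group, a carbon with three methyl groups on it. The two alkyne carbons thus differ as drawn: a hydrogen on one, a tert-butyl group on the other.

As drawn, from left to right, this step is a 1,3-dipolar cycloaddition of a sulfine (a thiocarbonyl oxide) to an alkyne.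

What has to change to get from left to right? Two bonds form. C7-C8 joins the carbon with the methyl group to the alkyne carbon with the hydrogen. O4-C5 joins the oxygen to the alkyne carbon with the tert-butyl group. Does anything break? No atom or group leaves, and every atom of both molecules ends up in the one product. C7-S9 drops to a single bond. C8-C5 is drawn as a triple bond on the left and as a double bond on the right. The formal charges on S9 and O4 are gone from the product.

Now count round the product: C5, C8, C7, S9, O4 and back to C5. That is a ring of five atoms, with its one double bond between C5 and C8. Each group stays where it was: the tert-butyl group on C5, the hydrogen on C8, the methyl group and the hydrogen on C7. C7 is now a stereocentre, drawn with one configuration.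

At the saddle point, these same five atoms form a ring of five atoms. The calculation followed the path from there down to both ends. How far have the two forming bonds come at that point?

Counted from the complex of the two partners, the energies are electronic, at B3LYP-D3(BJ)/def2-SVP in the gas phase; how far a bond has come is measured by the share made of its change in Wiberg bond order from end to end of the path. 16.7 kcal/mol up to the saddle point, -58.6 kcal/mol from end to end of the path. The saddle point has C7-C8 at 2.12 Å (bond order 0.39) and O4-C5 at 2.37 Å (bond order 0.23). On the mean the two forming bonds have come 30% of their way at the saddle point; the 405 steps of its class computed alike show a median of 30%, eight of ten between 28% and 31%: this step lies at that median. Cut in two at their median reaction energy, -57.5 kcal/mol, these steps stand so: the more downhill half has its saddle points at a median of 29%, the other half at 30%: within a point of each other: in this class the two halves do not part; this step is of the more downhill half. Its class beside two others computed alike, in the order of their median reaction energies; each gives that median and the median of how far the bonds have come at the saddle points: this step's own class, 405 steps: -57.5 kcal/mol, 30%; 162 steps of the kind a [3,3]-sigmatropic rearrangement of an allylic cyanate or thiocyanate to an isocyanate or isothiocyanate: -29.8 kcal/mol, 38%; 34 steps of the kind a Nazarov cyclisation: -2.8 kcal/mol, 45%. Eight of ten or more of the steps of this step's class keep within 2 points of its median; allow for as much on a next step of the class. The def2-SVP basis is too small for the bonds of oxidised sulfur. With the geometries unchanged, a better level, ωB97M-V/def2-TZVP, gives this step a barrier of 23.8 kcal/mol and a reaction energy of -49.6 kcal/mol. At ωB97M-V/def2-TZVP the median reaction energy for this step's class would be about -50 kcal/mol in place of -57.5 kcal/mol.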